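The question is which bonds change in `N[CH:2]1[CH2:8][O:4][CH:3]1O>>O[CH:3]=[O:4].N[CH:2]=[CH2:8]`, and how far the barrier of this step is corrected, with what margin for a further step of its class. As drawn, `N[CH:2]1[CH2:8][O:4][CH:3]1O` is a ring of four atoms, running C2, C8, O4, C3 and back to C2. An amino group sits on C2 and a hydroxyl group on C3, so C3 carries two oxygens, the hydroxyl oxygen and the ring oxygen O4. C8 is the methylene carbon of the ring, between C2 and O4, and C2 and C3 each carry one hydrogen. A carbon-carbon bond breaks, a carbon-oxygen bond breaks, a carbon-carbon single bond becomes a double bond and a carbon-oxygen single bond becomes a double bond: this step and the other members of its class, steps that start from one molecule, taken from two public data sets and computed anew, share this pattern of bonds. For the class it counts which bonds change and which of them share an atom, nothing else in the molecule; no member has more than 9 non-hydrogen atoms. The two ring bonds that break are C3-C2 and C8-O4. They share no atom, so the ring opens into two fragments of two ring atoms each. At the saddle point the reacting atoms C2, C8, O4 and C3 form a ring of four atoms. C2-C8 rises to a double bond in `[CH2:8]=[CH:2]N`, where C2 bears the amino group and C8 is a methylene end. C3-O4 rises to a double bond in `[O:4]=[CH:3]O`, where C3 bears the carbonyl oxygen O4 beside the hydroxyl group, and O4 is bonded to C3 alone. One level throughout, B3LYP-D3(BJ)/def2-SVP, gas phase, geometries and harmonic frequencies included; in this class one molecule passes through the saddle point; each barrier is taken from the minimum at the reactant end of the path. To the electronic barrier is added the change in zero-point energy, the energy that a molecule's vibrations keep even at absolute zero. The electronic barrier of this step, 52.1 kcal/mol, becomes 49.1 kcal/mol with zero-point energy: the correction amounts to -3.0 kcal/mol. 90 of this class's steps give a median correction of -3.1 kcal/mol; their middle four fifths span -4.0 kcal/mol to -2.4 kcal/mol; the step told here lies inside that range. The rule to carry over: electronic barrier less 3.1 kcal/mol gives the barrier with zero-point energy, within 0.9 kcal/mol for at least four in five counted steps. The rule's answer for this step is 49.0 kcal/mol, the calculated barrier 49.1 kcal/mol; they part by 0.1 kcal/mol: inside the margin.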